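As drawn, `CC[NH:9][CH2:7][CH2:5]O.[NH:1]=[CH2:6]>>CC[N:9]=[CH2:7].O[CH2:5][CH2:6][NH2:1]` puts a hydroxyl group on one reacting carbon, C5, and an ethyl group on the reacting nitrogen, N9. What is called its class here: steps of two public data sets, computed anew, whose bonds form, break and change in order between the same elements and in the same pattern as this one's.

The amino alcohol `CC[NH:9][CH2:7][CH2:5]O` is a secondary amine: N9 carries the ethyl group, the hydrogen H9 and the methylene C7. C7 is joined to the other methylene, C5, and C5 bears the hydroxyl group. The other molecule, `[CH2:6]=[NH:1]`, is methanimine, the bare imine: C6 is a methylene carbon doubly bonded to N1, and N1 carries one hydrogen. Nothing beyond hydrogens sits on C6 or N1. Neither molecule carries a charge as drawn, and neither holds a ring. The hydroxyl group stays on C5 and the ethyl group stays on N9 across the arrow.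

Now the bonds. Two bonds break: C5-C7, the carbon-carbon bond of the chain, and H9-N9. Two bonds form: C5-C6, a new carbon-carbon bond, and N1-H9, which puts the hydrogen from N9 on the imine nitrogen. C7-N9 rises to a double bond. C6-N1 drops to a single bond. At the saddle point the reacting atoms form a ring of six atoms: N9, H9, N1, C6, C5 and C7, in that order around the ring.

New on the product side: `[CH2:7]=[N:9]CC` is an imine with C7 as its methylene end and the ethyl group on N9, and `[NH2:1][CH2:6][CH2:5]O` has a new two-carbon chain, with the hydroxyl group on C5 and an amino group on C6, its nitrogen N1 now bearing two hydrogens.

Barriers from the separated molecules, in electronic energy, in the gas phase, on geometries optimised at B3LYP-D3(BJ)/def2-SVP. Between B3LYP/def2-SVP and B3LYP-D3(BJ)/def2-SVP this step's barrier moves by -5.6 kcal/mol: from 71.1 kcal/mol to 65.5 kcal/mol. Of its class 88 steps are computed alike: for them that move has a median of -7.2 kcal/mol, and eight of ten lie between -8.4 kcal/mol and -5.7 kcal/mol: this step lies over the upper end of that span. In eight of ten or more of these steps the class's median, added to the barrier at B3LYP/def2-SVP, gave the barrier at B3LYP-D3(BJ)/def2-SVP to within 1.5 kcal/mol: on a next step of the class computed alike allow for that much. This step's own sum, 63.9 kcal/mol, misses its barrier at B3LYP-D3(BJ)/def2-SVP by 1.6 kcal/mol: more than the allowance; with nothing added the two barriers lie 5.6 kcal/mol apart; this step is one of the 88 steps counted.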